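`[C-:3]#[O+:4].N[C:7](=O)[N:9]=C=O`

Read the drawing at the reacting atoms: C7 is a carbonyl carbon bearing an amino group, its neighbour N9 is the nitrogen of an isocyanate group, and C3 is the carbon of carbon monoxide, with O4 as its one partner: `[C-:3]#[O+:4].N[C:7](=O)[N:9]=C=O>>N[C:7](=O)[C:3](=[O:4])[N:9]=C=O`. Sorted by what happens to the bonds, this step stands with steps that start from two molecules, from a public data set, recomputed alike, in which likewise a carbon-carbon bond forms, a carbon-nitrogen bond forms, a carbon-nitrogen bond breaks and a carbon-oxygen triple bond becomes a double bond. Of a structure only the changing bonds, and which of them have an atom in common, decide on membership; 10 non-hydrogen atoms is the largest member's size.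

As a synthetic chemist I start with the two molecules. In carbon monoxide, `[C-:3]#[O+:4]`, a triple bond joins C3 and O4, with a formal negative charge on C3 and a formal positive charge on O4. In the other molecule, `N[C:7](=O)[N:9]=C=O`, one single bond, C7-N9, links the amide end to the isocyanate end. That is the bond under attack: C7-N9 breaks, C3-C7 forms and C3-N9 forms, which places the carbon of carbon monoxide between the two atoms that were neighbours. C3-O4 goes from a triple bond to a double bond. At the saddle point, C3, C7 and N9 form a three-membered ring, with O4 outside it. What is new in the product, `N[C:7](=O)[C:3](=[O:4])[N:9]=C=O`, is a pair of adjoining carbonyl carbons: C3 now bears C7, N9 and a doubly bonded O4, and C7 now bears C3 in place of N9. The formal charges are gone.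

Geometries from B3LYP-D3(BJ)/def2-SVP; on them electronic energies in the gas phase, barriers from the separated molecules. From B3LYP-D3(BJ)/def2-SVP to ωB97M-V/def2-TZVP this step's barrier goes from 54.4 kcal/mol to 59.3 kcal/mol: by +4.9 kcal/mol. The class's own record, 68 steps computed alike: a median move of +8.7 kcal/mol, eight of ten from +6.4 kcal/mol to +11.5 kcal/mol: this step lies under the lower end of that span. A next step of this class computed alike: its barrier at B3LYP-D3(BJ)/def2-SVP plus the class's median, give or take 2.8 kcal/mol, is what to expect at ωB97M-V/def2-TZVP: it held in eight of ten or more of these steps. Taken as it is, this step's barrier at B3LYP-D3(BJ)/def2-SVP misses the one at ωB97M-V/def2-TZVP by 4.9 kcal/mol; with the median added it reads 63.1 kcal/mol and misses by 3.8 kcal/mol: outside the allowance. The 68 steps counted include this step.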